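`C[C:8]1=[C:9](c2cccnc2)[N:2](C)[C:7](=[O:5])[C:4]1=O`

Watch the bonds N2-C7 and C7-C4 as you read this reaction: `C[C:8]1=[C:9](c2cccnc2)[N:2](C)[C:7](=[O:5])[C:4]1=O>>C[C:8](/[C:9](c1cccnc1)=[N:2]/C)=[C:4]=O.[C-:7]#[O+:5]`.

The step drawn here, read from left to right, is a loss of carbon monoxide from a pyrrole-2,3-dione to an imidoylketene.

What stands on the left? One molecule, `C[C:8]1=[C:9](c2cccnc2)[N:2](C)[C:7](=[O:5])[C:4]1=O`, built on a five-membered ring of one nitrogen and four carbons. Let us take its atoms in turn. N2 carries a methyl group and is bonded to C7 and C9. C9 carries a pyridine ring, attached at its meta position, and has a double bond to C8. C8 carries a second methyl group and is bonded to C4. C4 and C7 are neighbouring carbonyl carbons, and O5 is the oxygen on C7. You can therefore read C7 as the amide carbonyl carbon on N2, and C4 as a ketone carbon.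

What stands on the right? Two molecules: the open-chain imidoylketene `C/N=C(/C(C)=C=O)c1cccnc1` and carbon monoxide, `[C-:7]#[O+:5]`, which consists of C7 and O5. The drawing puts a formal negative charge on C7 and a formal positive charge on O5.

Which bonds are gone? Two: N2-C7 breaks, and C7-C4 breaks. Which bonds are new? No pair of atoms is joined on the right that was unconnected on the left, and the new bonding lies in the bond orders. N2-C9 rises to a double bond. C8-C9 drops to a single bond. C4-C8 rises to a double bond, and C4 now has double bonds on both sides. C7-O5 becomes a triple bond.

Electronic energies in the gas phase are used throughout; only the level of the energy changes: the geometries are those of B3LYP-D3(BJ)/def2-SVP; reaction energies are differences between the separate, relaxed molecules of the two sides.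

The reaction energy of this step is 42.5 kcal/mol at B3LYP-D3(BJ)/def2-SVP, 32.0 kcal/mol at ωB97M-V/def2-TZVP: a shift of -10.5 kcal/mol.

For this class (226 counted steps), the shift has a median of -10.5 kcal/mol, eight of ten from -11.2 kcal/mol to -9.6 kcal/mol; among those counted, this step lies inside that span.

On a further step of the class, the reaction energy at ωB97M-V/def2-TZVP is estimated as the one at B3LYP-D3(BJ)/def2-SVP less 10.5 kcal/mol; the margin is 0.9 kcal/mol, that span's farthest reach from its median; the margin is on the shift between the two levels alone, not on how accurate either level is.

Worked on this step, 42.5 kcal/mol less 10.5 kcal/mol makes 32.0 kcal/mol: the value at ωB97M-V/def2-TZVP, to the tenth.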